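The first reaction is `NOC(=O)[CH:2]=[C:12]=O.[CH4:4]>>NOC(=O)[CH2:2][C:12](=O)[CH3:4]`, and the second reaction is `[H]/N=N/[C:1](O)=[O:10].C[O:7][CH2:11]C>>[H]/N=N/[C:1](O)([O:10][CH2:11]C)[O:7]C`.

Start with the named atoms of the first reaction. C2 is the end carbon of a ketene: it carries one hydrogen, it is double-bonded to C12, and it also holds the carbonyl carbon of an ester group. C12 is the middle carbon of the ketene, with one double bond to C2, another to oxygen, and no hydrogen on it. The ester oxygen is tied straight to a nitrogen, so the tail of the molecule is an oxygen-nitrogen link ending in an amino group. That tail carries no label. The partner is methane. C4 is its carbon, and H4 is one of its four hydrogens, set apart from the others by nothing but the name used here.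

Now the named atoms of the second reaction. C1 is a carbonyl carbon: it holds a double bond to O10, a hydroxyl group and a nitrogen, and that nitrogen is double-bonded to another nitrogen that ends in a hydrogen. O10 is the carbonyl oxygen of that acid group. The partner is ethyl methyl ether. O7 is its ether oxygen, bonded to a methyl group and to the ethyl group, and C11 is the methylene carbon of the ethyl group, bonded straight to O7.

Now trace the first reaction with a pencil. C4-H4 breaks. C2-H4 forms, and C4-C12 forms. C2-C12 drops to a single bond. H4 ends up on C2, and the carbon of methane, with its three remaining hydrogens, ends up on C12. At the transition state the reacting atoms C2, C12, C4 and H4 form a ring of four atoms. The product is `[CH3:4][C:12](=O)[CH2:2]C(=O)ON`. C2 is now a methylene carbon standing between the ester carbonyl and C12, and C12 is a ketone carbon bearing a methyl group. At the end there is a ketone that was absent at the start, and the carbon of methane has become a methyl group on a chain. The ester group and its oxygen-nitrogen tail come through unchanged.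

Trace the second reaction the same way. C11-O7 breaks, which opens the ether between its oxygen and its methylene carbon. O7-C1 forms, and C11-O10 forms. C1-O10 drops to a single bond. O7 keeps its methyl group and lands on C1, and the ethyl group, still held through C11, lands on O10. At the transition state the reacting atoms C1, O10, C11 and O7 form a ring of four atoms. The product is `[H]/N=N/[C:1](O)([O:7]C)[O:10][CH2:11]C`. C1 now holds three oxygens and a nitrogen, all by single bonds. The hydroxyl group stays where it was, and the nitrogen-nitrogen double bond comes through unchanged. Where the acid had a carbonyl group, the product has a carbon bearing a hydroxyl, a methoxy and an ethoxy group.

Lay the two drawings next to each other. In each, two bonds form and one bond breaks, and the two ends of the opened single bond add across a double bond. The double bond that takes them up joins carbon to carbon in the first reaction and carbon to oxygen in the second reaction. The partner is a hydrocarbon in the first reaction and an ether in the second reaction. The side groups differ as well: an ester with an oxygen-nitrogen tail in one drawing, a hydroxyl group and a nitrogen-nitrogen double bond in the other. Counting the named atoms of both drawings, one or more of the bonds that form or break in the first reaction end at a hydrogen atom, in the second reaction none does; both start from two molecules and end as one; the two are paired because their electronic barriers lie within 5.0 kcal/mol, their heavy atoms within three, they share no molecule and are not of one class.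

Every atom on the left of each drawing turns up on the right, with the ketone in one product and the carbon bearing three oxygens in the other.

The level is ωB97M-V/def2-TZVP on geometries from B3LYP-D3(BJ)/def2-SVP in the gas phase throughout; each barrier is counted from the separated molecules. Zero-point and thermal terms come from a frequency calculation at B3LYP-D3(BJ)/def2-SVP, at 298.15 K.

The first reaction's barrier in kcal/mol: electronic energy 65.4; with zero-point energy 64.8; enthalpy 63.4; free energy (harmonic, 1 atm) 74.9; free energy (low modes after Grimme, 1 M) 72.8.

The second reaction's barrier in kcal/mol: electronic energy 66.4; with zero-point energy 65.8; enthalpy 65.4; free energy (harmonic, 1 atm) 78.4; free energy (low modes after Grimme, 1 M) 76.9.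

At 298.15 K a move of the standard state from 1 atm to 1 M takes 1.9 kcal/mol (RT ln 24.46) off both free-energy barriers: two molecules become one saddle point in each reaction. What is left of the last step once the standard state is set aside, about -0.3 in the first reaction and about +0.3 kcal/mol in the second, is the low modes' treatment after Grimme.

The two barriers, within 1.0 kcal/mol of each other in electronic energy, lie 4.1 kcal/mol apart in free energy (low modes after Grimme, 1 M), the second reaction's the higher. Step by step, the first reaction's barrier less the second's changes by 0.0 with zero-point energy, by -1.0 on the way to enthalpy, by -1.5 on the way to free energy and by -0.6 kcal/mol in the last step: together -3.1 kcal/mol, from -1.0 kcal/mol in electronic energy to -4.1 kcal/mol in free energy (low modes after Grimme, 1 M); a plus raises the first reaction's barrier against the second's. No other step moves the gap as far as the step to free energy does; among pairs of this kind (a hydrogen at the changing bonds in one reaction alone; both from two molecules to one) chosen as this one is, computed alike, in which one step leads at all, it is that step in 42 of every 100. Going from enthalpy to free energy (harmonic, 1 atm) moves the second reaction's barrier by +13.0 and the first reaction's by +11.5 kcal/mol: the second reaction's step is the higher by 1.5 kcal/mol. The first reaction's step from enthalpy to free energy (harmonic, 1 atm), +11.5 kcal/mol, by its parts: +10.1 from translation, +2.7 from rotation, -1.3 kcal/mol from vibrations. Of the second reaction's step of +13.0 kcal/mol from enthalpy to free energy (harmonic, 1 atm), translation gives +10.8, rotation +6.0, the vibrations -3.8 kcal/mol. The gap between the two steps comes from the motion of whole molecules (translation and rotation), 4.0 kcal/mol; 2.5 kcal/mol of it is taken back by the vibrations; in 82 of 100 pairs of this kind in which this step leads the larger of the two differences comes from the motion of whole molecules. In 67 of 100 pairs of this kind the zero-point step is the lower where a hydrogen is among the atoms whose bonds form or break; in this pair the two zero-point steps are about the same; here every pair of the kind is counted, whichever step leads, and only the two zero-point steps are compared.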